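`O[CH:8]=[O:7].C/[CH:5]=[C:4](/C)N`

Four atoms, C4, C5, O7 and C8, make up the ring in which the bonds change at the saddle point of this step: `O[CH:8]=[O:7].C/[CH:5]=[C:4](/C)N>>C[C@H:5]1[O:7][C@@H:8](O)[C@@:4]1(C)N`. What changes in this step is this: a carbon-carbon bond forms, a carbon-oxygen bond forms, a carbon-carbon double bond becomes a single bond and a carbon-oxygen double bond becomes a single bond; the class of this step holds steps that start from two molecules, taken from a public data set and computed anew, that share one pattern of such changes with it. The class takes in which changing bonds share an atom and leaves out all else in a structure; in size the members go up to 10 non-hydrogen atoms. One partner is formic acid. Its carbonyl carbon, C8, bears one hydrogen and a hydroxyl group and is double-bonded to O7. The other partner is an enamine with a chain of four carbons. Its double bond joins C4 to C5; C4 bears a methyl group and an amino group, and C5 bears a methyl group and one hydrogen. The new bond C4-C8 links the amino-bearing carbon of the enamine to the carbonyl carbon of the acid. The new bond C5-O7 links the second alkene carbon to the carbonyl oxygen. C4-C5 drops to a single bond, and C8-O7 drops to a single bond. The product is an oxetane, a saturated ring of four atoms: three carbons and one oxygen. In it, C4 now bears the amino group, a methyl group and C8; C5 now bears O7, a methyl group and one hydrogen; C8 now bears C4, the hydroxyl group and one hydrogen. As drawn, C4, C5 and C8 are stereocentres. Measured from the separated molecules, the two barriers share one level, B3LYP-D3(BJ)/def2-SVP in the gas phase, which also gave geometries and harmonic frequencies; in this class two molecules meet at the saddle point. At absolute zero the vibrations still hold energy, the zero-point energy; its change up to the saddle point corrects the electronic barrier. This step has an electronic barrier of 60.2 kcal/mol; with zero-point energy it stands at 60.8 kcal/mol: a correction of +0.6 kcal/mol. 181 steps of the class are counted: their median correction is +1.0 kcal/mol, and four of five run from +0.1 kcal/mol to +2.0 kcal/mol; this step's correction lies inside that range. The rule to carry over: electronic barrier plus 1.0 kcal/mol gives the barrier with zero-point energy, within 1.0 kcal/mol for at least four in five counted steps. The rule's answer for this step is 61.2 kcal/mol, the calculated barrier 60.8 kcal/mol; they part by 0.4 kcal/mol: inside the margin.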